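`[CuH:1]<-1(<-[CH:5](=[CH2:4]1)CSc1nc(-c2ccc(cc2)OC)c(-c2ccc(cc2)OC)[nH]1)<-[C:3]1N(C=CN1c1c(cccc1C)C)c1c(cccc1C)C`

A: Cu1 holds the hydride H1, the alkene C5-C4 and the ring carbon C3. `[CuH:1]<-1(<-[CH:5](=[CH2:4]1)CSc1nc(-c2ccc(cc2)OC)c(-c2ccc(cc2)OC)[nH]1)<-[C:3]1N(C=CN1c1c(cccc1C)C)c1c(cccc1C)C>>[Cu:1](<-[C:3]1N(c2c(cccc2C)C)C=CN1c1c(C)cccc1C)[C@@H:5]([CH3:4])CSc1nc(c(-c2ccc(cc2)OC)[nH]1)-c1ccc(OC)cc1`

B: The ligands on Cu1 at the start include a dixylyl imidazolylidene carbene. The alkene carbon C5 carries a methylene group, and a sulfur links that group to a nitrogen ring with methoxyphenyl groups. C4 is the end carbon of the alkene.

A: How do I read the drawing around the metal?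

B: An arrow in the drawing shows a ligand atom that lends electrons to the metal, and neighbouring carbons with arrows are held side-on as one unit.

A: Which bonds change?

B: As the drawing has it, C4-H1 forms, and Cu1-H1 and Cu1-C4 break. The change drawn is an insertion of an alkene into a copper-hydrogen bond that leaves copper on the inner carbon.

A: Did the calculation choose the direction of addition?

B: The direction of addition was set by the drawing and not found by the calculation, and the direction with Cu1 on C4 is not told here.

A: What about the rest of the cycle?

B: The remaining steps of the cycle were not calculated.

A: Could the hydride go to another group first?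

B: Whether the hydride would take another group of the molecule first was not examined.

A: Which spin state was used?

B: All three points were computed as singlets. Geometries and energies rest on OrbMol v2, a neural network potential; OrbMol v2 approximates ωB97M-V/def2-TZVPD, and a small network taught at this level on like steps corrected energies and geometries alike.

A: What happens around the hydride as the step starts?

B: Cu1-H1 runs from 1.56 Å before the step to 1.60 Å in the transition structure, and Cu1-C4 is 2.00 Å both before the step and at the transition state. C5-C4 is 1.38 Å before the step and 1.45 Å in the transition state.

A: And at the transition state itself?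

B: C4-H1 measures 1.60 Å in the transition state, and Cu1-C3 stands at 1.91 Å in the transition structure.

A: After the step, Cu1 carries C3 and C5, and C4 is a methyl group holding the former H1. What about the lengths there?

B: Bond lengths at the end are not given, as too few were checked.

A: And the energies?

B: Values are gas-phase electronic energy, counted from the starting form. The step costs an 11.2 kcal/mol barrier. The barrier belongs to one initial conformer. The second minimum sits 21.8 kcal/mol below the first, which leaves a return barrier of 33.0 kcal/mol.

A: Is anything missing from those energies?

B: The electronic energies contain no zero-point energy, and a hydrogen moves in this step.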